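An amino group and a formyl group sit on the two ends of one carbon-carbon double bond in `C/[C:6]([CH:9]=O)=[C:2](\C)[NH2:3]>>C[C:6]#[C:2]C.O=[CH:9][NH2:3]`. This step is classed by the bonds that change in it: a carbon-nitrogen bond forms, a carbon-carbon bond breaks, a carbon-nitrogen bond breaks and a carbon-carbon double bond becomes a triple bond; the other members are steps that start from one molecule, taken from a public data set and computed anew, that share this pattern. Of a structure only the changing bonds, and which of them have an atom in common, decide on membership; 10 non-hydrogen atoms is the largest member's size.

What is the reactant? It is a single open-chain molecule of five carbons. C2 bears the amino group, whose nitrogen is N3, and a methyl group. C6 bears a methyl group and the formyl carbon C9, which carries its oxygen and one hydrogen. As drawn, the amino group and the formyl group stand on the same side of the C2-C6 double bond.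

Which bonds change? N3-C9 is a new bond, between the nitrogen and the formyl carbon. C2-N3 breaks, and C6-C9 breaks, which takes both groups off the double bond. C2-C6 rises to a triple bond. At the saddle point the reacting atoms form a ring of four atoms, running C2, N3, C9, C6.

What comes out? Two molecules separate: `C[C:6]#[C:2]C`, in which C2 and C6 each bear one methyl group beside the triple bond, and `[NH2:3][CH:9]=O`, in which C9 bears N3 in place of C6.

Electronic energies in the gas phase, barriers from the minimum at the reactant end of the path; both levels on geometries from B3LYP-D3(BJ)/def2-SVP. This step's barrier reads 79.7 kcal/mol at B3LYP-D3(BJ)/def2-SVP and 78.3 kcal/mol at ωB97M-V/def2-TZVP, a move by -1.4 kcal/mol. Of its class 56 steps are computed alike: for them that move has a median of +0.5 kcal/mol, and eight of ten lie between -3.4 kcal/mol and +5.5 kcal/mol: this step lies inside that span. A small median move, +0.5 kcal/mol: the allowance is what to mind; for a next step of this class computed alike, add the class's median to its barrier at B3LYP-D3(BJ)/def2-SVP and allow 5.0 kcal/mol either way for the barrier at ωB97M-V/def2-TZVP: of the steps counted, eight of ten or more bear that out. This step's own two misses: 1.4 kcal/mol with nothing added, 1.9 kcal/mol with the median added (80.2 kcal/mol against 78.3 kcal/mol); the second is within the allowance; for this one step adding the median widens the miss. The 56 steps counted include this step.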